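`[H]/N=[C:4](/N)[C:1](=C)[C:7](N)=[O:2]`

Notes to self on the series with one variable group. The position that varies is C7, and the groups tried there are amino, methyl, hydroxy and hydrogen. Everything else in the skeleton stays as it is from member to member.

What is shared, read from the amino member as the template: `[H]/N=[C:4](/N)[C:1](=C)[C:7](N)=[O:2]>>[H]/N=[C:4](/N)[O:2][C:7](N)=[C:1]=C`. The reactant is `[H]/N=[C:4](/N)[C:1](=C)[C:7](N)=[O:2]`. C1 is the inner carbon of a terminal alkene and it carries two things: the amidine carbon C4 and the carbonyl carbon C7, whose oxygen is O2. In the product `[H]/N=[C:4](/N)[O:2][C:7](N)=[C:1]=C` the amidine carbon has moved from carbon to oxygen. C4-O2 forms. C4-C1 breaks. C7-O2 drops to a single bond, and C7-C1 rises to a double bond, which turns C1 into the middle carbon of an allene. The reacting atoms C4, C1, C7 and O2 form a ring of four atoms at the transition state, in each of the four members. One bond forms and one bond breaks; the other two only change their order.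

Where does the variable group sit relative to all this? It sits directly on C7, a ring atom of the transition state, next to both O2 and C1, and one atom away from the migrating C4. As drawn, the reactants are the amide `[H]/N=[C:4](/N)[C:1](=C)[C:7](N)=[O:2]`, the methyl ketone `[H]/N=[C:4](/N)[C:1](=C)[C:7](C)=[O:2]`, the carboxylic acid `[H]/N=[C:4](/N)[C:1](=C)[C:7](=[O:2])O` and the aldehyde `[H]/N=[C:4](/N)[C:1](=C)[CH:7]=[O:2]`. A grouping from the drawings alone: amino and hydroxy attach to C7 through an atom that has a lone pair; methyl and hydrogen attach without one. In the products the same group ends up on the allene end carbon that also bears O2, for example `[H]/N=C(/N)OC(O)=C=C` next to `[H]/N=C(/N)OC=C=C`.

Questions to carry through the notes. How high is the climb for each member? Does the grouping by lone pair show up in the barriers? Which quantity at the transition state changes along with the barrier?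

Convention before any energy: energies are given in electronic energy at ωB97M-V/def2-TZVP//B3LYP-D3(BJ)/def2-SVP in the gas phase, unless something else is named, and a barrier is counted from the minimum at the reactant end of the path.

Barriers now, for the four members at once, in rising order of the barrier in electronic energy above the minimum at the reactant end of the path at ωB97M-V/def2-TZVP//B3LYP-D3(BJ)/def2-SVP in the gas phase: the amino member, 80.8 kcal/mol, and the methyl member, 81.8 kcal/mol, about the same; the hydrogen member, 84.6 kcal/mol; the hydroxy member, 88.9 kcal/mol. For the spread, the calculation finds a range of 8.1 kcal/mol between the lowest and the highest value of the barrier in electronic energy above the minimum at the reactant end of the path at ωB97M-V/def2-TZVP//B3LYP-D3(BJ)/def2-SVP in the gas phase in the series.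

Next quantity: the energy of the allene product relative to its reactant. The computed values stand in rising order of the reaction energy in electronic energy between the minima at the two ends of the path at ωB97M-V/def2-TZVP//B3LYP-D3(BJ)/def2-SVP in the gas phase: the methyl member, 28.0 kcal/mol, and the hydrogen member, 28.4 kcal/mol, about the same; the amino member, 42.8 kcal/mol; the hydroxy member, 48.0 kcal/mol.

Now the transition state itself. Before using charges or words on bond progress, a note on definitions: the charges are IAO charges and the bond orders are of Wiberg's kind, in the IAO basis, at B3LYP-D3(BJ)/def2-SVP.

How far along the path does each saddle point lie? For the two members with a lone-pair atom on C7, the transition state of the amino member is late, while the transition state of the hydroxy member is central. For the other two, the transition state of the methyl member is central, and the transition state of the hydrogen member is central.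

Which of the two bonds to C4 has come further at the saddle point? In the amide case, at the transition state of the amino member, C4-C1 is further along than C4-O2. The acid next: at the transition state of the hydroxy member, C4-O2 is less advanced than C4-C1. For the ketone, C4-C1 is further along than C4-O2 at the transition state of the methyl member, and for the aldehyde C4-C1 is further along than C4-O2 at the transition state of the hydrogen member.

How stretched is the bond being given up? The optimised saddle points have a C4-C1 distance of 2.25 Å at the transition state of the amino member, a C4-C1 distance of 2.22 Å at the transition state of the methyl member and a C4-C1 distance of 2.34 Å at the transition state of the hydroxy member. The remaining structure has a C4-C1 distance of 2.27 Å at the transition state of the hydrogen member.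

Charges on the ring atoms, member against member. C1 is the carbon that C4 leaves, and the values run in rising order of the charge on C1 at the transition state: the amino member, -0.30 e, and the hydroxy member, -0.29 e, about the same; the methyl member, -0.23 e, and the hydrogen member, -0.22 e, about the same. O2 is the atom that takes C4 up, and here the computed charges come in rising order of the charge on O2 at the transition state: the hydroxy member, -0.46 e; the amino member, -0.43 e, and the hydrogen member, -0.43 e, and the methyl member, -0.42 e, about the same.

Does the charge on C1 go along with the barrier?

Among the four members, in two of the three pairs that differ in both, the lower barrier in electronic energy above the minimum at the reactant end of the path at ωB97M-V/def2-TZVP//B3LYP-D3(BJ)/def2-SVP in the gas phase goes with the less negative charge on C1 at the transition state, in the other one with the more negative: the two do not go one way together; in two further pairs the barrier differs though that charge does not.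

Last item is the new bond, the contact between the migrating carbon and the oxygen. The saddle-point geometries place it in rising order of the length of C4-O2 at the transition state: the amino member, 1.78 Å; the hydroxy member, 1.88 Å, and the methyl member, 1.89 Å, about the same; the hydrogen member, 1.96 Å.

Does the C4-O2 distance at the transition state go along with the barrier?

Among the four members, in three of the four pairs that differ in both, the lower barrier in electronic energy above the minimum at the reactant end of the path at ωB97M-V/def2-TZVP//B3LYP-D3(BJ)/def2-SVP in the gas phase goes with the shorter C4-O2 distance at the transition state, in the other one with the longer; in one further pair the barrier differs though that distance does not.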